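`C/[C:3](=[CH:9]/[C:1](C(F)(F)F)=[O:2])[O:6][C:5](=O)c1ccccc1F`

Student: What does swapping the 2-fluorophenyl group on C5 for a 3-pyridyl group do to this acyl shift?

Tutor: Start with the drawings. In `C/[C:3](=[CH:9]/[C:1](=[O:2])C(F)(F)F)[O:6][C:5](=O)c1ccccc1F` and `C/[C:3](=[CH:9]/[C:1](=[O:2])C(F)(F)F)[O:6][C:5](=O)c1cccnc1` the varied ring sits directly on C5, the carbonyl carbon of the ester group. O6 joins C5 to C3, which also carries a methyl group. O2 is the carbonyl oxygen on C1, which carries the trifluoromethyl group, and C9 links C1 and C3. In the product, C5 sits on O2 instead of O6. The change therefore stands on an atom that gains one bond and loses another. O2-C5 forms and O6-C5 breaks. Along the bridge, C1-C9 rises to a double bond, C3-O6 rises to a double bond, O2-C1 drops to a single bond and C9-C3 drops to a single bond.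

The forecaster reasoned that both rings should pull electrons away from C5. The forecaster thought that the nitrogen of the 3-pyridyl ring would act on C5 only from a distance, and that this ring would keep its full conjugation with the carbonyl group in the reactant. The forecaster argued that the fluorine would pull directly at C5 and would twist its ring slightly, leaving less conjugation to give up on the way to the transition state. The forecaster expected the 2-fluorophenyl member to have the lower barrier, and it guessed a size for the gap between the two.

The level is ωB97M-V/def2-TZVP//B3LYP-D3(BJ)/def2-SVP in the gas phase and the energies are given in electronic energy, unless something else is named; a barrier is counted from the reactant at its lowest located minimum. The blind forecast that the 2-fluorophenyl member would have the lower barrier holds: the barrier in electronic energy above the reactant at its lowest located minimum at ωB97M-V/def2-TZVP//B3LYP-D3(BJ)/def2-SVP in the gas phase for the 3-pyridyl member, 17.9 kcal/mol, is higher than that for the 2-fluorophenyl member, 16.2 kcal/mol. On the size of the gap, the blind forecast of 1.2 kcal/mol for the gap by which the 2-fluorophenyl member would lie below the other, both barriers taken in electronic energy above the reactant at its lowest located minimum at ωB97M-V/def2-TZVP//B3LYP-D3(BJ)/def2-SVP in the gas phase, came out 0.5 kcal/mol too small, which counts as a hit. Taking the pair from one ring to the other, the barrier in electronic energy above the reactant at its lowest located minimum at ωB97M-V/def2-TZVP//B3LYP-D3(BJ)/def2-SVP in the gas phase of the 3-pyridyl member lies 1.7 kcal/mol above that of the 2-fluorophenyl member.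

Now to the transition states. The ring sits on C5, the atom shared by O2-C5 and O6-C5. These two bonds are the ones to ask about next. By bond order is meant the Wiberg bond order in the IAO basis, at B3LYP-D3(BJ)/def2-SVP. Going through both bonds at C5, the two members are about the same in the mean share of their change in bond order that the two forming and breaking bonds have made, the share of its change in bond order that O2-C5 has made, the share of its change in bond order that O6-C5 has made and the synchronicity, all at the transition state. On the position along the path, the transition state is central in both members.

Where does each step end? The reaction energy in electronic energy between the separate, relaxed molecules of the two sides at ωB97M-V/def2-TZVP//B3LYP-D3(BJ)/def2-SVP in the gas phase for the 2-fluorophenyl member, 0.3 kcal/mol, and that for the 3-pyridyl member, 0.2 kcal/mol, are about the same.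

Finally, a second pair of barriers: the barrier in electronic energy above the reactant at its lowest located minimum at B3LYP-D3(BJ)/def2-SVP in the gas phase for the 2-fluorophenyl member, 13.8 kcal/mol, is lower than that for the 3-pyridyl member, 15.7 kcal/mol.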